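`CCCc1ccc(-[c:8]2[n:6][s:5][c:7](=O)[o:4]2)o1`

The question is which bonds change between the two sides of this step, and what margin to keep on a further step of its class. A furan ring sits on C8, joined through a ring carbon next to the furan oxygen, and a propyl chain stands on the other carbon next to that oxygen: `CCCc1ccc(-[c:8]2[n:6][s:5][c:7](=O)[o:4]2)o1>>CCCc1ccc([C:8]#[N+:6][S-:5])o1.O=[C:7]=[O:4]`. As drawn, from left to right, this step is a loss of carbon dioxide from a 1,3,4-oxathiazol-2-one to a nitrile sulfide. The reactant `CCCc1ccc(-[c:8]2[n:6][s:5][c:7](=O)[o:4]2)o1` has a five-membered ring. Its atoms run O4, C7, S5, N6 and C8, and an exocyclic oxygen is doubly bonded to C7. C7 bears no hydrogen, and neither does C8, whose three ring-and-substituent partners are O4, N6 and the furan carbon. The product side holds two separate molecules. One is the nitrile sulfide `CCCc1ccc([C:8]#[N+:6][S-:5])o1`, an open chain in which C8 is joined to N6, N6 has a formal positive charge, and the terminal S5 has a formal negative charge. The other is carbon dioxide `O=[C:7]=[O:4]`, made up of C7, O4 and the exocyclic oxygen. C8-O4 breaks. S5-C7 breaks. C8-N6 is drawn as a triple bond on the product side. C7-O4 rises to a double bond.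
One set of geometries, optimised at B3LYP-D3(BJ)/def2-SVP, serves both levels; reaction energies are differences between the separate, relaxed molecules of the two sides; electronic energies in the gas phase are used throughout. For this step the calculation gives a reaction energy of 13.3 kcal/mol at B3LYP-D3(BJ)/def2-SVP and of 21.8 kcal/mol at ωB97M-V/def2-TZVP: the reaction energy shifts by +8.5 kcal/mol. In this class, with 261 steps counted, shifts run from +6.1 kcal/mol to +9.0 kcal/mol in eight cases of ten, with a median of +7.5 kcal/mol; this step, one of those counted, lies inside that span. For a further step in this class, add 7.5 kcal/mol to the value at B3LYP-D3(BJ)/def2-SVP, and the result estimates that step's reaction energy at ωB97M-V/def2-TZVP, usually to within 1.5 kcal/mol, as far as that span reaches from the median; the margin is on the shift between the two levels alone, not on how accurate either level is. Applied to this step, the rule turns 13.3 kcal/mol into 20.8 kcal/mol (plus 7.5 kcal/mol), where ωB97M-V/def2-TZVP gives 21.8 kcal/mol, 1.0 kcal/mol away, inside the margin.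

How often such an estimate holds was counted on some computed cases of the class; for further cases it may hold less often.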